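In `CN1[C:9](=[O:5])C[CH:7](C)[CH:1]1[OH:3]>>CN([C:9]1([OH:5])C[CH:7]1C)[CH:1]=[O:3]`, the lactam on the left carries a hydroxyl group, O3-H3, on C1, a methyl group on C7 and a carbonyl oxygen, O5, on C9. In this step a carbon-carbon bond forms, a hydrogen-oxygen bond forms, a carbon-carbon bond breaks, a hydrogen-oxygen bond breaks, a carbon-oxygen single bond becomes a double bond and a carbon-oxygen double bond becomes a single bond; the steps of its class, steps that start from one molecule, taken from two public data sets and computed anew, all share this pattern of bonds between the same elements. In the steps of one class the same bonds change and the same ones share an atom; the members have at most 10 non-hydrogen atoms. The ring of the reactant consists of the nitrogen atom, C1, C7, a methylene carbon and C9. The nitrogen atom bears a methyl group and is bonded to both C1 and C9. C9 is the amide carbon. C1 carries one hydrogen besides its hydroxyl group, and C7 carries one hydrogen besides its methyl group. C1 and C7 are direct neighbours in the ring, whereas C7 and C9 are joined through the methylene carbon. C1-C7 breaks, which opens the ring, and C7-C9 forms, which closes a three-membered ring of C7, C9 and the methylene carbon. O3-H3 breaks and O5-H3 forms. C1-O3 rises to a double bond, and C9-O5 drops to a single bond. The product is a cyclopropanol whose C9 bears the new hydroxyl group and the nitrogen atom, and C1 is now a formyl carbon on that nitrogen. At the saddle point, C1, O3, H3, O5, C9 and C7 form a ring of six atoms. B3LYP-D3(BJ)/def2-SVP, gas phase, for energies, geometries and harmonic frequencies alike; in this class one molecule passes through the saddle point, and both barriers count from the minimum at the reactant end of the path. At absolute zero the vibrations still hold energy, the zero-point energy; its change up to the saddle point corrects the electronic barrier. -5.1 kcal/mol: that is the correction of this step, whose barrier is 88.1 kcal/mol in electronic energy and 83.0 kcal/mol with zero-point energy. 162 of this class's steps give a median correction of -3.3 kcal/mol; their middle four fifths span -4.6 kcal/mol to -2.2 kcal/mol; the step told here lies under that range. A margin of 1.3 kcal/mol around the electronic barrier less 3.3 kcal/mol took in at least four in five of these steps: keep it for a further step. The rule's answer for this step is 84.8 kcal/mol, the calculated barrier 83.0 kcal/mol; they part by 1.8 kcal/mol: outside the margin.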